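What do people mean by "the barrier" of this step, when the same saddle point can be quoted as several numbers?

Start with the bonds that change in `Br[C:8]([CH:9]=[CH2:6])=[CH2:1].C/[N:5]=[CH:3]/c1ccccc1Cl>>C[N:5]1[CH2:1][C:8](Br)=[CH:9][CH2:6][C@H:3]1c1ccccc1Cl`. Two bonds form: C6-C3 closes one end of the new ring and C1-N5 closes the other. C3-N5 drops to a single bond, C8-C1 drops to a single bond, C6-C9 drops to a single bond, and C9-C8 rises to a double bond. The product is a six-membered ring of N5, C1, C8, C9, C6 and C3, with the bromine still on C8 and the chlorophenyl group on C3.

As drawn, from left to right, this step is a hetero-Diels-Alder reaction of a diene with a heterodienophile.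

Three things are open. How high is the saddle point? What counts as the start of the climb? And how does the answer move from one method to the next?

Let us fix a convention: unless something else is named, an energy here is an electronic energy at ωB97M-V/def2-TZVP on geometries from B3LYP-D3(BJ)/def2-SVP in the gas phase and a barrier is counted from the separated molecules. The calculation assigns this step a 20.4 kcal/mol barrier at ωB97M-V/def2-TZVP//B3LYP-D3(BJ)/def2-SVP in the gas phase, in electronic energy, above the separated molecules.

Now take the other starting point, the complex that the two partners form at the reactant end of the path. The same saddle point then carries a 23.9 kcal/mol barrier at ωB97M-V/def2-TZVP//B3LYP-D3(BJ)/def2-SVP in the gas phase, in electronic energy, above the complex of the two partners. How far apart do the two starting points lie for the method that made the geometries? Counted from the complex of the two partners the barrier in electronic energy at B3LYP-D3(BJ)/def2-SVP in the gas phase is 5.2 kcal/mol higher than counted from the separated molecules. The depth of the complex is no sharp number here: in a double-zeta basis close partners borrow each other's basis functions, and that lowers both the complex and the transition state by a few kcal/mol against the separated molecules.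

Next, hold the structures still and swap the method. One set of structures, the saddle point and the minima on both sides as optimised at B3LYP-D3(BJ)/def2-SVP, gives a barrier in electronic energy above the separated molecules in the gas phase of 12.7 kcal/mol at B3LYP-D3(BJ)/def2-SVP, 25.0 kcal/mol at B3LYP/6-31G(d), 16.2 kcal/mol at M06-2X/6-31G(d), 11.0 kcal/mol at PBE0-D3(BJ)/def2-SVP and 20.4 kcal/mol at ωB97M-V/def2-TZVP. Now set each one against the method behind the geometries. From B3LYP-D3(BJ)/def2-SVP to B3LYP/6-31G(d)//B3LYP-D3(BJ)/def2-SVP the barrier, counted from the separated molecules, rises by 12.3 kcal/mol; both barriers are in electronic energy in the gas phase. Moving to the next method, from B3LYP-D3(BJ)/def2-SVP to M06-2X/6-31G(d)//B3LYP-D3(BJ)/def2-SVP the barrier, counted from the separated molecules, rises by 3.5 kcal/mol; both barriers are in electronic energy in the gas phase. The remaining comparison runs the other way: from B3LYP-D3(BJ)/def2-SVP to PBE0-D3(BJ)/def2-SVP//B3LYP-D3(BJ)/def2-SVP the barrier, counted from the separated molecules, falls by 1.7 kcal/mol; both barriers are in electronic energy in the gas phase.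

What happens when a continuum surrounds the molecules? Going from the gas phase to a conductor-like polarizable continuum model of acetonitrile at B3LYP-D3(BJ)/def2-SVP, in electronic energy, raises the barrier, counted from the separated molecules, by 1.3 kcal/mol. Next, going from the gas phase to the SMD (solvation model based on density) continuum model of acetonitrile at B3LYP-D3(BJ)/def2-SVP, in electronic energy, moves the barrier, counted from the separated molecules, by 0.5 kcal/mol: the two values count as about the same. Then, going from the gas phase to a conductor-like polarizable continuum model of toluene at B3LYP-D3(BJ)/def2-SVP, in electronic energy, moves the barrier, counted from the separated molecules, by 0.7 kcal/mol: the two values count as about the same. Finally, going from the gas phase to the SMD (solvation model based on density) continuum model of toluene at B3LYP-D3(BJ)/def2-SVP, in electronic energy, moves the barrier, counted from the separated molecules, by 0.4 kcal/mol: the two values count as about the same.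

Where does the step lead, then? The ring closure shows a -23.7 kcal/mol reaction energy at B3LYP-D3(BJ)/def2-SVP in the gas phase, in electronic energy, between the minima at the two ends of the path. The step also shows a -25.8 kcal/mol reaction energy at ωB97M-V/def2-TZVP//B3LYP-D3(BJ)/def2-SVP in the gas phase, in electronic energy, between the minima at the two ends of the path.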